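The forecaster could see the two drawn structures, the bonds that change, the level of theory and the medium; it could see no energy, no distance and no bond order. The reactant is `N[C:5](=O)[O:1][C:8]1(N)N[NH:6]1` and the product is `N[C:5](=O)[NH:6]N[C:8](N)=[O:1]`. In the reactant, C8 belongs to a three-membered ring with N6 and a second nitrogen, and it carries an amino group and the oxygen O1. That oxygen is bonded to the carbonyl carbon C5, which bears an amino group of its own. In the product, N6 is bonded to C5, the two nitrogens of the former ring remain bonded to each other, and C8 is a carbonyl carbon. Between the two pictures N6-C8 breaks, C5-O1 breaks and N6-C5 forms, while C8-O1 rises to a double bond. The four reacting atoms N6, C8, O1 and C5 form a ring of four atoms at the saddle point.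

The forecaster pictured the step as an acyl transfer within one molecule, joined to the opening of the small ring. It reasoned that N6 would attack C5, that O1 would then leave C5, and that O1 would push toward C8 and expel N6 from it. The forecaster expected the product to lie well below the reactant, since it counted the opened ring and the new carbonyl group as driving forces. The forecaster argued that this should pull the transition state toward the reactant side. Against that, it reasoned that closing four atoms into a ring while three bonds change would be costly. The forecaster thought that the lone pair on N6 would be poorly available. The forecaster assumed that the amino groups would make the carbonyl carbon a weaker electrophile, and it concluded that the barrier should be raised by this. For the geometry, the forecaster expected the new bond N6-C5 to be advanced but incomplete, and it expected C5-O1 to be stretched only moderately. The forecaster judged forming and breaking to be about equally advanced, and so it guessed a central transition state.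

The geometry comes next. At the saddle point the calculation gives N6-C8 at 1.50 Å and C5-O1 at 1.84 Å and N6-C5 at 1.81 Å at the transition state. For what follows, the charges are IAO charges and the bond orders are of Wiberg's kind, in the IAO basis, at B3LYP-D3(BJ)/def2-SVP on the data set's geometries. The calculation gives N6-C5 with a bond order of 0.47 at the transition state and C5-O1 with a bond order of 0.41, and beside them N6-C8 with a bond order of 0.77 and C8-O1 with a bond order of 1.16. On how far each bond has come: N6-C8 has made 20% of its change in bond order, C5-O1 has made 60% of its change in bond order, and N6-C5 has made 43% of its change in bond order. On the two breaking bonds: at the transition state, N6-C8 is less advanced than C5-O1. Over the set of three, the three forming and breaking bonds have made 41% of their change in bond order on average at the transition state. The charges found on the four ring atoms are C5 with a charge of 0.57 e and N6 with a charge of -0.26 e, with C8 with a charge of 0.52 e and O1 with a charge of -0.55 e.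

The question of height needs a convention: unless something else is named, an energy here is an electronic energy at B3LYP-D3/TZVP in the gas phase, and a barrier is counted from the reactant as the data set optimised it on its own. The RGD1 data set reports no path followed from this saddle point at a DFT level; it assigned the saddle point to this reaction with a trained classifier; the energies, at B3LYP-D3/TZVP, are the set's own, and the bond orders and charges are ours, at B3LYP-D3(BJ)/def2-SVP on the set's geometries. The data set lists this step in the opposite direction: the side told here as the reactant is the one that it lists as the product, and the barrier told here is counted from the data set's own energies of the saddle point and of that side. For the climb the calculation gives a 48.4 kcal/mol barrier in electronic energy at B3LYP-D3/TZVP in the gas phase (above the reactant as the data set optimised it on its own). Between the two sides it gives a -42.3 kcal/mol reaction energy in electronic energy at B3LYP-D3/TZVP in the gas phase (between the molecules of the two sides, each as the data set optimised it on its own). For the way back it gives a reverse barrier of 90.8 kcal/mol in electronic energy at B3LYP-D3/TZVP in the gas phase (above the product as the data set optimised it on its own).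

The verdicts go item by item. On the barrier: the blind forecast of 35.0 kcal/mol for the barrier in electronic energy at B3LYP-D3/TZVP in the gas phase (above the reactant as the data set optimised it on its own) came out 13.4 kcal/mol too low. On the breaking bond at the carbonyl carbon: the blind forecast of 1.65 Å for C5-O1 at the transition state came out 0.19 Å too short. On the forming bond: the forecast of 1.85 Å for N6-C5 came out 0.04 Å too long, which counts as a hit. On the position of the saddle point: the blind forecast that the transition state would be central holds: this is a central transition state.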